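In the reaction `c1ccc(C[NH2+:1][BH3-:4])cc1.C[N:8]=[CH2:6]>>c1ccc(C[NH:1][BH2:4])cc1.C[NH:8][CH3:6]`, N1 carries a benzyl group, H1 and one further hydrogen, and it is bonded to B4, which holds H4 and two further hydrogens. As drawn, N1 bears a formal positive charge and B4 a formal negative charge. In the other reactant, C6 is a methylene end doubly bonded to N8, and N8 carries a methyl group. As drawn, from left to right, this step is a transfer of two hydrogens from an amine borane to an imine. Two bonds form, H1-N8 and H4-C6, and two break, H1-N1 and B4-H4. C6-N8 drops to a single bond. The saddle point and the minima on both sides were optimised at B3LYP-D3(BJ)/def2-SVP, and each further level named below is a single point on those structures.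

How high does the saddle point of this step lie above the separated molecules, what energy lies between the two sides, and how far do these numbers differ from level to level? What follows is electronic energy at B3LYP-D3(BJ)/def2-SVP in the gas phase, with each barrier counted from the separated molecules, wherever nothing else is named. The optimised structures give a barrier that comes to 5.3 kcal/mol above the separated molecules, in electronic energy at B3LYP-D3(BJ)/def2-SVP in the gas phase. For the two sides, the calculation has a reaction energy of -29.2 kcal/mol between the separate, relaxed molecules of the two sides, in electronic energy at B3LYP-D3(BJ)/def2-SVP in the gas phase.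

The first single point changes the basis set and keeps the density functional. It yields a barrier that comes to 10.6 kcal/mol above the separated molecules, in electronic energy at B3LYP-D3(BJ)/def2-TZVP//B3LYP-D3(BJ)/def2-SVP in the gas phase. Set against the level of the geometry, going from B3LYP-D3(BJ)/def2-SVP to B3LYP-D3(BJ)/def2-TZVP//B3LYP-D3(BJ)/def2-SVP, in electronic energy in the gas phase, raises the barrier, counted from the separated molecules, by 5.3 kcal/mol. The two sides now stand at a reaction energy of -27.7 kcal/mol between the separate, relaxed molecules of the two sides, in electronic energy at B3LYP-D3(BJ)/def2-TZVP//B3LYP-D3(BJ)/def2-SVP in the gas phase.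

The second single point changes both the density functional and the basis set. Its result for the saddle point is a barrier that comes to 10.9 kcal/mol above the separated molecules, in electronic energy at ωB97X-D/6-311+G(d,p)//B3LYP-D3(BJ)/def2-SVP in the gas phase. Here, too, the comparison runs against the level of the geometry: going from B3LYP-D3(BJ)/def2-SVP to ωB97X-D/6-311+G(d,p)//B3LYP-D3(BJ)/def2-SVP, in electronic energy in the gas phase, raises the barrier, counted from the separated molecules, by 5.6 kcal/mol. For the two sides, this last calculation has a reaction energy of -30.1 kcal/mol between the separate, relaxed molecules of the two sides, in electronic energy at ωB97X-D/6-311+G(d,p)//B3LYP-D3(BJ)/def2-SVP in the gas phase.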